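In `C[O:8][C:5][CH2:6]C1OCCO1>>C[O:8]/[CH:5]=[CH:6]/C1OCCO1`, H6-C5 forms. H6-C6 breaks. The step drawn here, read from left to right, is a 1,2-shift of hydrogen in a singlet carbene.

What is the reactant? It is a neutral molecule whose carbene carbon is C5. As drawn, C5 has two neighbours, the methoxy oxygen O8 and the carbon C6, and it carries no hydrogen. O8 is bonded to C5 on one side and to a methyl group on the other. No atom in the structure bears a formal charge.

What sits at C6? C6 is a methylene carbon with two hydrogens: H6 and a second one that has no label. Its remaining neighbour is a carbon of a five-membered dioxolane ring. That ring holds three carbons and two oxygens. The ring carbon bonded to C6 stands between the two ring oxygens and bears one hydrogen of its own, and the other two ring carbons are methylene groups joined to each other.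

Which atoms take part in the change? H6, C5 and C6 do. C5 and C6 are directly bonded neighbours, and H6 is attached to C6 on the left of the arrow and to C5 on the right. The dioxolane ring and the methyl group on O8 appear unchanged on both sides of the arrow.

What is new in the product? H6-C5 is the new bond, and C6-C5 rises to a double bond. C5 now bears O8 and the former H6, and C6 bears its unnamed hydrogen and the ring carbon. The double bond is drawn trans, with O8 and the ring carbon on opposite sides of it. The carbene has become an enol ether, and it has no divalent carbon.

Both barriers count from the reactant at its lowest located minimum, at B3LYP-D3(BJ)/def2-SVP, with geometries and harmonic frequencies of that level, as an ideal gas at 298.15 K and 1 atm; in this class one molecule passes through the saddle point. From electronic to Gibbs free energy a barrier adds three changes: zero-point energy, thermal enthalpy, and entropy times minus the temperature. 22.8 kcal/mol in electronic energy, 20.4 kcal/mol in free energy: a correction of -2.4 kcal/mol. 117 reactions counted for the class: a median correction of -1.6 kcal/mol, four in five between -2.6 kcal/mol and -0.8 kcal/mol; here it lies inside that range. Taking 1.6 kcal/mol off the electronic barrier of each of these reactions gave the one in free energy to within 1.0 kcal/mol in at least four cases in five: the margin to keep. What the median correction gives here, 21.2 kcal/mol, misses the computed 20.4 kcal/mol by 0.8 kcal/mol: inside the margin.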